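Two bonds have to be made in `CCC[C:9](=[C:7]=[O:2])[C:3](C)=[O:10].C[C:8]#[C:6]C>>CCC[c:9]1[c:7](=[O:2])[c:6](C)[c:8](C)[o:10][c:3]1C`: O10-C8 and C7-C6. None has to break outright. Now look at what else the drawing asks of you. C9-C7 drops to a single bond, O10-C3 drops to a single bond, C3-C9 rises to a double bond, and C8-C6, the triple bond of the alkyne, ends as a double bond. Count the atoms of the new ring in the drawn product: C9, C7, C6, C8, O10 and C3, six in all. As drawn, from left to right, this step is a [4+2] cycloaddition of an alpha-oxoketene with an alkyne to a 4H-pyran-4-one.

Where do the structures of this path come from? The saddle point and the minima on both sides were optimised at B3LYP-D3(BJ)/def2-SVP, and every other level you meet today is a single point on those structures. What is open, then? How high is the barrier at each level, what is the reaction energy there, and how far does each barrier sit from the one at the geometry's own level? Energies are given in electronic energy at B3LYP-D3(BJ)/def2-SVP in the gas phase, unless something else is named, and a barrier is counted from the complex of the two partners.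

Start with the geometry's own level. The calculation gives a barrier of 21.1 kcal/mol in electronic energy above the complex of the two partners at B3LYP-D3(BJ)/def2-SVP in the gas phase. For the whole step it gives a -58.1 kcal/mol reaction energy in electronic energy between the minima at the two ends of the path at B3LYP-D3(BJ)/def2-SVP in the gas phase.

What about the single points? The first of them carries a barrier of 20.8 kcal/mol in electronic energy above the complex of the two partners at PBE0-D3(BJ)/def2-TZVP//B3LYP-D3(BJ)/def2-SVP in the gas phase. Beside it stands a -60.7 kcal/mol reaction energy in electronic energy between the minima at the two ends of the path at PBE0-D3(BJ)/def2-TZVP//B3LYP-D3(BJ)/def2-SVP in the gas phase. How far is that barrier from where you started? Going from B3LYP-D3(BJ)/def2-SVP to PBE0-D3(BJ)/def2-TZVP//B3LYP-D3(BJ)/def2-SVP, in electronic energy in the gas phase, moves the barrier, counted from the complex of the two partners, by 0.4 kcal/mol, which counts as about the same.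

The next two levels share their basis set with that one, so take them in a row. The first brings a barrier of 27.8 kcal/mol in electronic energy above the complex of the two partners at ωB97X-D/def2-TZVP//B3LYP-D3(BJ)/def2-SVP in the gas phase. For the step you read a -53.2 kcal/mol reaction energy in electronic energy between the minima at the two ends of the path at ωB97X-D/def2-TZVP//B3LYP-D3(BJ)/def2-SVP in the gas phase. And the shift? Going from B3LYP-D3(BJ)/def2-SVP to ωB97X-D/def2-TZVP//B3LYP-D3(BJ)/def2-SVP, in electronic energy in the gas phase, raises the barrier, counted from the complex of the two partners, by 6.6 kcal/mol.

The second brings a barrier of 26.6 kcal/mol in electronic energy above the complex of the two partners at ωB97M-V/def2-TZVP//B3LYP-D3(BJ)/def2-SVP in the gas phase. Its value for the step is a -54.0 kcal/mol reaction energy in electronic energy between the minima at the two ends of the path at ωB97M-V/def2-TZVP//B3LYP-D3(BJ)/def2-SVP in the gas phase. Here too, ask for the shift: going from B3LYP-D3(BJ)/def2-SVP to ωB97M-V/def2-TZVP//B3LYP-D3(BJ)/def2-SVP, in electronic energy in the gas phase, raises the barrier, counted from the complex of the two partners, by 5.5 kcal/mol.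

One level remains, with a basis set of its own. It brings a barrier of 26.6 kcal/mol in electronic energy above the complex of the two partners at M06-2X/6-311+G(d,p)//B3LYP-D3(BJ)/def2-SVP in the gas phase. The step there comes with a -52.8 kcal/mol reaction energy in electronic energy between the minima at the two ends of the path at M06-2X/6-311+G(d,p)//B3LYP-D3(BJ)/def2-SVP in the gas phase. What is left to ask? Only the shift: going from B3LYP-D3(BJ)/def2-SVP to M06-2X/6-311+G(d,p)//B3LYP-D3(BJ)/def2-SVP, in electronic energy in the gas phase, raises the barrier, counted from the complex of the two partners, by 5.5 kcal/mol.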